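On seeing `NC(=O)[C@H:3]([CH:8]=O)[CH3:2]` beside `NC(=O)[CH:3]=[CH2:2]` and `O=[CH2:8]`, the forecaster thought of a four-centre fragmentation. It pictured the formyl carbon C8 leaving C3 while taking H2 from the methyl carbon C2. As drawn, C3 carries the formyl group, the amide group and the methyl group whose carbon is C2. Between the reactant and the products C3-C8 breaks, C2-H2 breaks, C8-H2 forms, and C2-C3 rises to a double bond.

The forecaster reasoned that a ring of four reacting atoms has an unfavourable orbital arrangement. It argued that two sigma bonds would have to be given up before the new pi bond and the new bond to C8 could pay anything back. A very high barrier was therefore expected. The forecaster thought that the amide group on C3 could stabilise negative or radical character arising there. It judged that the departing formyl unit would be a fairly stable fragment, and it concluded that the two effects should bring the barrier down somewhat within the range it had in mind.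

For the geometry, the forecaster expected H2 to sit between its two carbons, with C2-H2 clearly stretched from a normal length. The contact of H2 with C8 was expected to be somewhat longer than that. On the look of the transition state, the forecaster argued that a largely broken heavy-atom bond should point to a late one. It weighed against this that the hydrogen would be only partly transferred, and it concluded that the transition state should be late.

The data set of Grambow, Pattanaik and Green gives the saddle point and the energies at B97-D3/def2-mSVP: electronic energies in the gas phase, each side as the set optimised it, the molecules of a side together as one complex. Ours, at B3LYP-D3(BJ)/def2-SVP on the set's geometries, are the bond orders (Wiberg, IAO basis), the IAO charges and any energy named at that level. The set checked that the motion of the imaginary mode fits the bonds that change, and it reports no path followed down from the saddle point.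

The hydrogen is the place to begin. The optimised reactant has a C2-H2 distance of 1.10 Å in the reactant, and the saddle point has a C2-H2 distance of 1.39 Å at the transition state. For this breaking bond, the forecast of 1.45 Å for C2-H2 was 0.06 Å too long, which counts as a hit. On the other side of H2 the calculation finds a C8-H2 distance of 1.34 Å, to be set beside a C8-H2 distance of 1.11 Å in the products' complex. The blind forecast of 1.55 Å for C8-H2 at the transition state was 0.21 Å too long. The heavy-atom bond shows a C3-C8 distance of 1.53 Å in the reactant and a C3-C8 distance of 2.08 Å at the transition state.

The bond orders say how much of each change is present at the saddle point. For the two breaking bonds, C2-H2 stands at 57% of its change in bond order, and C3-C8 stands at 56% of its change in bond order. For the forming bond, C8-H2 stands at 50% of its change in bond order. The neighbouring carbon-carbon bond has a C2-C3 bond order of 1.20. Over the set of changing bonds, the three forming and breaking bonds have made 55% of their change in bond order on average. As to the character of the saddle point, the blind forecast that the transition state would be late does not hold: the saddle point is central.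

The energies come next. The computed balance of the step is a reaction energy of 24.4 kcal/mol. The back reaction has a reverse barrier of 40.3 kcal/mol above the products' complex. In the forward direction the data set has a barrier above the reactant that comes to 64.6 kcal/mol. Against that figure, the blind forecast of 82.0 kcal/mol for the barrier was 17.4 kcal/mol too high. A second calculation, at the more reliable ωB97M-V/def2-TZVP//B3LYP-D3(BJ)/def2-SVP, gives this step a forward barrier of 76.7 kcal/mol and a reaction energy of +29.6 kcal/mol.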